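Take nothing on trust and begin at the reactant end of the path, with every bond still as drawn: `[CH:5]#[N+:6][CH2-:9].O=[N+]([O-])c1cccc([C:1]#[CH:8])c1>>O=[N+]([O-])c1cccc([C:1]2=[CH:8][CH2:9][N:6]=[CH:5]2)c1`. The step drawn here, read from left to right, is a 1,3-dipolar cycloaddition of a nitrile ylide to an alkyne. Check the drawing atom by atom. One molecule, `[CH:5]#[N+:6][CH2-:9]`, is a chain of three heavy atoms: C5 carries one hydrogen and a triple bond to N6, N6 bears the formal positive charge, and C9, a methylene end joined to N6, bears the formal negative charge. The other molecule, `[CH:8]#[C:1]c1cccc([N+](=O)[O-])c1`, holds the triple bond C1-C8; C8 carries one hydrogen, and C1 stands on a benzene ring that also bears a nitro group in the meta position. Now compare the right-hand side, `O=[N+]([O-])c1cccc([C:1]2=[CH:8][CH2:9][N:6]=[CH:5]2)c1`. It holds a five-membered ring. C1, C8, C9, N6 and C5 are its members, in that order around the ring. Two new bonds are drawn: C5-C1 forms and C9-C8 forms. C1-C8 and C5-N6, triple on the left, are drawn double on the right. The drawing stops at connectivity; distances and energies are the calculation's to supply.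

Barriers are counted from the complex of the two partners; unless something else is named they are given in electronic energy, in the gas phase, at B3LYP-D3(BJ)/def2-SVP. The bond orders are of Wiberg's kind, in the IAO basis.

What separates C5 from C1 and C9 from C8 near the start of the stretch, and at what energy? In the calculation, the point at 1% of the stretch of the path in which the bonds change has an electronic energy at B3LYP-D3(BJ)/def2-SVP in the gas phase of 6.4 kcal/mol above the complex of the two partners, with 2.78 Å for C5-C1 (bond order 0.05), 2.68 Å for C9-C8 (0.07). Where does the transition state lie? The transition state comes at 25% of the stretch of the path in which the bonds change. The climb to it comes out as a 10.0 kcal/mol barrier above the complex of the two partners, in electronic energy at B3LYP-D3(BJ)/def2-SVP in the gas phase. A second level of theory gives an 11.1 kcal/mol barrier above the complex of the two partners, in electronic energy at ωB97M-V/def2-TZVP//B3LYP-D3(BJ)/def2-SVP in the gas phase. Is that transition state early or late? Early or late is judged here by the bond orders: on average the two forming bonds have come 19% of their way at the transition state (early under 40%, late over 60%), which makes it early; the place on the way, in per cent of the stretch, is a second measure. The path runs in one stage.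

What separates C5 from C1 and C9 from C8 in the middle of the stretch? Along the computed path, the point at 51% of the stretch of the path in which the bonds change has an electronic energy at B3LYP-D3(BJ)/def2-SVP in the gas phase of 3.2 kcal/mol below the complex of the two partners, with 2.26 Å for C5-C1 (bond order 0.48), 2.03 Å for C9-C8 (0.65). From the point at 51% of that stretch the energy has 84.8 kcal/mol yet to fall to the minimum at the product end of the path. For the whole step the calculation gives a reaction energy of -88.0 kcal/mol between the minima at the two ends of the path, in electronic energy at B3LYP-D3(BJ)/def2-SVP in the gas phase.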